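`COC(=O)[C:6]1=[C:4](c2cccc(Cl)c2)[CH2:1][C:7](=O)[O:5][CH2:3]1`

A: On the ring as drawn, C6 bears the methyl ester group and C4 a chlorophenyl group, and these two atoms share the ring double bond. C1 is a methylene between C4 and the carbonyl carbon C7. C3 is a methylene between C6 and the ring oxygen O5. The reaction reads `COC(=O)[C:6]1=[C:4](c2cccc(Cl)c2)[CH2:1][C:7](=O)[O:5][CH2:3]1>>COC(=O)[C:6]([C:4](c1cccc(Cl)c1)=[CH2:1])=[CH2:3].O=[C:7]=[O:5]`.

B: Which bonds go?

A: C1-C7 and C3-O5 break, and C7 leaves with O5 as carbon dioxide. The step drawn here, read from left to right, is a retro-hetero-Diels-Alder loss of carbon dioxide from a 3,6-dihydro-2-pyranone to a diene.

B: What would one expect from the structures alone?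

A: The forecaster reasoned that the electrons would be redistributed around the ring, so it expected one transition state and one continuous stage. It judged C3-O5 to be the weaker and more polar of the two bonds, so it expected C3-O5 to change before C1-C7. The forecaster reasoned that conjugation with the ester group on C6 would ease the stretching of C3-O5, which is probably mistaken, as the ester is an acceptor on the middle carbon of the allyl unit and cannot delocalise positive charge at C3.

B: And the height of the barrier, and the place of the transition state?

A: The forecaster argued that the barrier would be governed by breaking the single bonds while only pi bonds would form. The forecaster thought the step would be roughly thermoneutral in electronic energy, so it expected a transition state near the middle of the path.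

B: Let us go to the calculation then. What conventions apply?

A: For what comes now, energies are given in electronic energy at B3LYP-D3(BJ)/def2-SVP in the gas phase, unless something else is named, and a barrier is counted from the minimum at the reactant end of the path. Alongside that, charges are IAO charges and bond orders are Wiberg bond orders in the IAO basis.

B: Where do C1-C7 and C3-O5 stand at the first point we take?

A: At 3% of the stretch of the path in which the bonds change the electronic energy at B3LYP-D3(BJ)/def2-SVP in the gas phase is 13.1 kcal/mol above the minimum at the reactant end of the path, with C1-C7 at 1.53 Å (bond order 0.93), C3-O5 at 1.61 Å (0.84).

B: Where does the transition state lie?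

A: The transition state lies at 53% of the stretch of the path in which the bonds change.

B: And C1-C7 and C3-O5 at that point?

A: At 53% of the stretch of the path in which the bonds change the electronic energy at B3LYP-D3(BJ)/def2-SVP in the gas phase is 39.1 kcal/mol above the minimum at the reactant end of the path, with C1-C7 at 1.76 Å (bond order 0.61), C3-O5 at 2.21 Å (0.26). At the transition state, C1-C7 is less advanced than C3-O5.

B: Do C1-C7 and C3-O5 change together or one after the other?

A: The blind forecast that C3-O5 would change before C1-C7 along the path holds: along the path C3-O5 changes before C1-C7. In numbers, C3-O5 is half changed at 39% of the stretch of the path in which the bonds change, and C1-C7 is half changed at 61% of that stretch. For the place of the saddle point, the blind forecast that the transition state would be central holds: judged by how far the bond changes have come at the transition state, 54% on average (under 40% early, over 60% late), the transition state is central; the per cent of the stretch says where it lies on the way, which is another measure. The blind forecast that the path would run in one stage holds: the path has a single stage.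

B: How high is the barrier?

A: The climb comes out as a 44.8 kcal/mol barrier in electronic energy above the minimum at the reactant end of the path at ωB97M-V/def2-TZVP//B3LYP-D3(BJ)/def2-SVP in the gas phase. Beside it stands a 39.1 kcal/mol barrier in electronic energy above the minimum at the reactant end of the path at B3LYP-D3(BJ)/def2-SVP in the gas phase. The blind forecast of 43.0 kcal/mol for the barrier in electronic energy above the minimum at the reactant end of the path at B3LYP-D3(BJ)/def2-SVP in the gas phase came out 3.9 kcal/mol too high.

B: How does the saddle point stand against the product end?

A: The point at 53% of the stretch of the path in which the bonds change is not the path's end: its energy stands 42.7 kcal/mol above the minimum at the product end of the path. The calculation gives a reaction energy in electronic energy between the minima at the two ends of the path at B3LYP-D3(BJ)/def2-SVP in the gas phase that comes to -3.6 kcal/mol.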